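What do you mean by "the barrier" of this step, when several numbers can be quoted for one and the same saddle point?

Let us start with the molecule, before any number. The reactant, `COc1cccc([C@:6]2(C)[CH2:8][CH:3]=[N:9]2)c1`, holds a ring of four atoms. Going round it, you meet C6, C8, C3 and N9. C6 carries two groups outside the ring: a methyl group and an aryl ring with a methoxy group meta to the point of attachment. Next to it, C8 is a methylene carbon with two hydrogens. C3 has one hydrogen and is drawn with a double bond to N9, and N9 is joined back to C6 and carries nothing else.

Now look at the whole step as drawn: `COc1cccc([C@:6]2(C)[CH2:8][CH:3]=[N:9]2)c1>>COc1cccc(/[C:6](C)=[N:9]/[CH:3]=[CH2:8])c1`. The step drawn here, read from left to right, is a four-electron ring opening of a 1-azetine. Compare the two sides atom by atom. C8-C6 breaks. C8-C3 rises to a double bond, N9-C6 rises to a double bond, and C3-N9 drops to a single bond. The methyl group and the aryl ring stay on C6, and the product is an open chain with a methylene end at C8.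

Three things are open now. How high does the saddle point stand? From which starting point is that height counted? And how far does the number move when the level of theory changes?

First we fix the convention: unless something else is named, an energy here is an electronic energy at ωB97M-V/def2-TZVP on geometries from B3LYP-D3(BJ)/def2-SVP in the gas phase, and a barrier is counted from the reactant at its lowest located minimum. On that footing, the calculation gives a barrier in electronic energy above the reactant at its lowest located minimum at ωB97M-V/def2-TZVP//B3LYP-D3(BJ)/def2-SVP in the gas phase that comes to 35.3 kcal/mol.

Now take the starting point. The minimum at the reactant end of the path is a starting point of its own. Taken from that end, the saddle point has a barrier in electronic energy above the minimum at the reactant end of the path at ωB97M-V/def2-TZVP//B3LYP-D3(BJ)/def2-SVP in the gas phase that comes to 35.2 kcal/mol.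

Next, keep the geometries and change only the level. The barrier in electronic energy above the reactant at its lowest located minimum in the gas phase, always with the saddle point and the minima on both sides as optimised at B3LYP-D3(BJ)/def2-SVP, comes to 30.3 kcal/mol at B3LYP-D3(BJ)/def2-SVP, 28.9 kcal/mol at B3LYP-D3(BJ)/def2-TZVP, 34.4 kcal/mol at M06-2X/def2-TZVP, 35.8 kcal/mol at ωB97X-D/def2-TZVP and 35.3 kcal/mol at ωB97M-V/def2-TZVP. Each level can also be set against the one that made the geometries. Set against B3LYP-D3(BJ)/def2-SVP, B3LYP-D3(BJ)/def2-TZVP//B3LYP-D3(BJ)/def2-SVP lowers the barrier, counted from the reactant at its lowest located minimum, by 1.4 kcal/mol, both in electronic energy in the gas phase. Next, set against B3LYP-D3(BJ)/def2-SVP, M06-2X/def2-TZVP//B3LYP-D3(BJ)/def2-SVP raises the barrier, counted from the reactant at its lowest located minimum, by 4.1 kcal/mol, both in electronic energy in the gas phase. Finally, set against B3LYP-D3(BJ)/def2-SVP, ωB97X-D/def2-TZVP//B3LYP-D3(BJ)/def2-SVP raises the barrier, counted from the reactant at its lowest located minimum, by 5.5 kcal/mol, both in electronic energy in the gas phase.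

That leaves the question of where the step leads. The path shows a reaction energy in electronic energy between the minima at the two ends of the path at B3LYP-D3(BJ)/def2-SVP in the gas phase that comes to -11.6 kcal/mol. It also shows a reaction energy in electronic energy between the minima at the two ends of the path at ωB97M-V/def2-TZVP//B3LYP-D3(BJ)/def2-SVP in the gas phase that comes to -5.4 kcal/mol.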